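`[CH3:4][OH:1].FC(F)[C:7](c1ccccn1)=[O:5]>>[CH2:4]=[O:1].FC(F)[C@@H:7](c1ccccn1)[OH:5]`

`[CH3:4][OH:1].COc1cccc([C:7](C(F)F)=[O:5])c1>>[CH2:4]=[O:1].COc1cccc([C@H:7](C(F)F)[OH:5])c1`

Each of the two reactions drawn here, read from left to right, is an uncatalysed transfer of two hydrogens from an alcohol to a carbonyl group.

In both the 2-pyridyl member and the 3-methoxyphenyl member, the alcohol is methanol and the carbonyl partner is a ketone with a difluoromethyl group on its carbonyl carbon. In methanol, C4 is the carbon and O1 the oxygen; H4 is one of the three hydrogens on C4, and H1 is the hydrogen on O1. In the ketone, C7 is the carbonyl carbon and O5 the carbonyl oxygen. Two bonds form, H4-C7 and H1-O5, and two break, H4-C4 and O1-H1. The C4-O1 bond rises to a double bond, and the C7-O5 bond drops to a single bond. The one group that is changed is the ring substituent on C7, so it stands directly on an atom that gains a bond. In the 2-pyridyl member this group is a six-membered ring with one nitrogen, joined to C7 through the ring carbon next to that nitrogen. In the 3-methoxyphenyl member it is a benzene ring joined to C7 through one ring carbon, with a methoxy group two ring bonds away from that carbon. The products of each reaction are formaldehyde, from methanol, and a secondary alcohol, in which C7 carries the former H4, the difluoromethyl group, the ring and O5, with the former H1 on O5.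

No structure is optimised anew in the solvent model: the geometries are the gas-phase ones; the two barriers have one kind of zero: the separated molecules; two barriers that lie 1.0 kcal/mol or less apart count as too close to call; the numbers compared are electronic energies at B3LYP-D3(BJ)/def2-SVP.

In the gas phase, the 2-pyridyl member has a barrier of 21.1 kcal/mol and the 3-methoxyphenyl member one of 22.2 kcal/mol: the two lie 1.1 kcal/mol apart, and the 2-pyridyl member has the lower barrier.

In a conductor-like polarizable continuum model of toluene the calculation gives 22.6 kcal/mol for the 2-pyridyl member and 23.3 kcal/mol for the 3-methoxyphenyl member; the gap, 0.7 kcal/mol, is too close to call.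

Between the gas phase and the conductor-like model of toluene the two barriers move by +1.5 kcal/mol (the 2-pyridyl member) and +1.1 kcal/mol (the 3-methoxyphenyl member): the gap (the 3-methoxyphenyl member's barrier less the 2-pyridyl member's) goes from +1.1 kcal/mol to +0.7 kcal/mol and so moves by 0.4 kcal/mol.

For the 250 pairs counted in this class, which 226 reactions make up, the same change of medium moves a barrier by 1.4 kcal/mol in the median and a pair's gap by 0.2 kcal/mol, sizes without sign; eight of ten gaps move by 0.5 kcal/mol or less; 136 of the pairs have a gap that is called in the gas phase: in the conductor-like model of toluene the order is kept in 121 of these, turned round in none and too close to call in 15; this pair is among those counted.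

For a further pair of this class, the gap in the conductor-like model of toluene is estimated as the gap in the gas phase, plus or minus 0.5 kcal/mol in eight cases of ten; against a gap's 0.2 kcal/mol, a barrier's own median move is 1.4 kcal/mol: twice as much or more; these numbers are on the change of medium alone, not on how true the continuum model is.

This pair's gap moves by 0.4 kcal/mol, within the 0.5 kcal/mol that eight of ten keep; and the order that is called in the gas phase cannot be called in the conductor-like model of toluene.

How often such an estimate holds was counted on some computed cases of the class; for further cases it may hold less often.

B3LYP-D3(BJ)/def2-SVP puts the gas-phase barriers too low: on the same geometries ωB97M-V/def2-TZVP gives 30.2 kcal/mol for the 2-pyridyl member and 31.3 kcal/mol for the 3-methoxyphenyl member.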